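`C[c:6]1[n:9][n:11][cH:1][n:10][n:7]1.CC/[CH:5]=[CH:2]/C=O>>CC[C@H:5]1[C@H:1]2[N:11]=[N:9][C@:6](C)([N:7]=[N:10]2)[C@@H:2]1C=O`

`C[c:6]1[n:9][n:11][cH:1][n:10][n:7]1.CO/[CH:5]=[CH:2]/C=O>>CO[C@@H:5]1[C@H:1]2[N:11]=[N:9][C@:6](C)([N:7]=[N:10]2)[C@H:2]1C=O`

The two reactions shown share their class: either one, taken from left to right as drawn, is a Diels-Alder reaction of an azine with an alkene or allene.

The single change: C5 carries an ethyl group in the ethyl member and a methoxy group, joined through its oxygen, in the methoxy member. Worth noting for later: that group sits directly on C5 on both sides of the arrow, and C5 is itself an atom whose bonds change. Left-hand side of each reaction: two molecules. One is a six-membered ring running C1, N10, N7, C6, N9, N11, with a methyl group on C6 and a hydrogen on C1. The other is an alkene with its double bond between C2 and C5 and an aldehyde group on C2. Right-hand side: one bicyclic molecule, with C1 and C6 as bridgeheads and three bridges between them, namely N10 and N7, N11 and N9, C5 and C2. Two bonds form: C6-C2 and C1-C5. No atom is lost, and no pair of bonded atoms comes apart. C2-C5 drops to a single bond. C6-N7, C6-N9, N10-C1 and N11-C1 each drop to a single bond. N7-N10 and N9-N11 each rise to a double bond.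

The four reaction energies are electronic energies, computed at B3LYP-D3(BJ)/def2-SVP; the four numbers rest on the structures optimised in the gas phase; a difference of 1.0 kcal/mol or less is too close to call; above that, the lower reaction energy is the more negative or less positive one; either member's reaction energy is a difference between the separate, relaxed molecules of the two sides: right-hand side less left-hand side.

In the gas phase, -16.5 kcal/mol is computed as the reaction energy of the ethyl member, -7.9 kcal/mol as that of the methoxy member: the ethyl member is lower in reaction energy by 8.6 kcal/mol.

The ethyl member's reaction energy in a conductor-like polarizable continuum model of toluene amounts to -15.4 kcal/mol, the methoxy member's to -6.3 kcal/mol; the two differ by 9.1 kcal/mol, with the ethyl member the lower.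

The methoxy member's reaction energy less the ethyl member's equals the energy of an exchange on paper, in which the methoxy member's reaction runs forwards and the ethyl member's backwards.

On going from the gas phase to the conductor-like model of toluene the reaction energy of the ethyl member shifts by +1.1 kcal/mol, the one of the methoxy member by +1.6 kcal/mol; that takes the difference from +8.6 kcal/mol to +9.1 kcal/mol: a change of 0.5 kcal/mol.

For 319 counted pairs from 277 reactions of the class, a pair's difference changes by a median of 0.4 kcal/mol, against 0.9 kcal/mol for a reaction energy alone, both as sizes; in eight pairs out of ten the change is 0.7 kcal/mol or less; for the 233 pairs that can be ranked in the gas phase, the ranking in the conductor-like model of toluene is the same in 217, reversed in none and too close to call in 16; the pairs counted for the class include this pair.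

If a pair is a new one of this class, carry the difference in the gas phase over unchanged; eight times out of ten the difference in the conductor-like model of toluene lies within 0.7 kcal/mol of that; of the 233 ranked pairs the ranking survives in 217; a difference changes by 0.4 kcal/mol in the median, a reaction energy on its own shifts by 0.9 kcal/mol: at least twice as much; the accuracy of the continuum model is not what these counts test.

This pair: a change of 0.5 kcal/mol in the difference, within the 0.7 kcal/mol that covers eight pairs in ten; and the ethyl member keeps the lower reaction energy from the gas phase to the conductor-like model of toluene.

How often such an estimate holds was counted on some computed cases of the class; for further cases it may hold less often.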